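At the reactant end of the path stands the species on the left of `[H]/N=[CH:4]/[O:5][CH:1](C)[OH:8]>>C[CH:1]=[O:5].[H]/N=[CH:4]/[OH:8]`. Read along its chain, a nitrogen bearing one hydrogen is joined by a double bond to C4, C4 is joined by a single bond to O5, and O5 by a single bond to C1. C1 carries a methyl group, a hydrogen and the hydroxyl oxygen O8. Nothing in this structure links C4 and O8 directly: the two are separated by O5 and C1.

The right-hand side of the scheme shows what has to happen. O8 ends up on C4, with its hydrogen, so that a hydroxyl group stands on the carbon of the double bond to nitrogen. C1 and O5 end up as a carbonyl group beside the methyl group, in a separate molecule. Read bond by bond, C4-O8 forms, C4-O5 breaks, C1-O8 breaks, and C1-O5 rises to a double bond. The double bond to nitrogen is drawn on both sides, and the hydrogen on O8 stays on O8.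

Three matters stand open. How high is the barrier to this exchange of partners? Where along the path does the transition state lie? And do C4-O5 and C4-O8, the two changing bonds at C4, change together or one after the other?

Two conventions govern what comes. Barriers are counted from the minimum at the reactant end of the path; unless something else is named they are given in electronic energy, in the gas phase, at B3LYP-D3(BJ)/def2-SVP. Bond orders are Wiberg bond orders in the IAO basis and charges are IAO charges. This account follows C4-O8, C4-O5 and C1-O8 by length and bond order; C1-O5 is left aside.

The distance to look at is the gap between C4 and O8, with the two bonds that must break beside it. On the climb, 24% into the stretch of the path in which the bonds change, the electronic energy at B3LYP-D3(BJ)/def2-SVP in the gas phase stands at 37.2 kcal/mol above the minimum at the reactant end of the path; C4-O8 is 2.03 Å long (bond order 0.12), C4-O5 is 1.47 Å long (0.90), C1-O8 is 1.43 Å long (0.94).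

Next to look at is the top of the path, where the reacting atoms C4, O5, C1 and O8 form a ring of four atoms. The climb to the transition state comes out as a 69.9 kcal/mol barrier in electronic energy above the minimum at the reactant end of the path at B3LYP-D3(BJ)/def2-SVP in the gas phase. Right beside it stands a 68.1 kcal/mol barrier in electronic energy above the minimum at the reactant end of the path at ωB97M-V/def2-TZVP//B3LYP-D3(BJ)/def2-SVP in the gas phase.

Its place on the path is the next matter. The transition state lies at 55% of the stretch of the path in which the bonds change. Judged by how far the bond changes have come, the transition state is central.

Does one of the two bonds at C4 run ahead of the other? Along the path C4-O5 and C4-O8 change together. In numbers, C4-O5 reaches half of its change at 49% of the stretch of the path in which the bonds change, and C4-O8 reaches half of its change at 52% of that stretch. At the transition state, C4-O5 and C4-O8 are about equally far along. And the third bond followed here, the one that O8 must give up at C1? C1-O8 reaches half of its change at 64% of the stretch of the path in which the bonds change. For the step as a whole, along the path the bonds change in one stage.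

What remains to look at is the far side of the barrier, with the same three distances in view. There, 98% into the stretch of the path in which the bonds change, the electronic energy at B3LYP-D3(BJ)/def2-SVP in the gas phase stands at 29.6 kcal/mol above the minimum at the reactant end of the path; C4-O8 is 1.37 Å long (bond order 1.02), C4-O5 is 2.27 Å long (0.03), C1-O8 is 2.15 Å long (0.09). The point at 98% of that stretch is not the path's end: its energy stands 17.8 kcal/mol above the minimum at the product end of the path. Next comes a reaction energy in electronic energy between the minima at the two ends of the path at B3LYP-D3(BJ)/def2-SVP in the gas phase that comes to 11.8 kcal/mol.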